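A lone hydrogen sits on the carbon end of one molecule, and a methyl group and a hydrogen sit on the carbonyl carbon of the other, in the reaction as drawn: `[CH:3]#[N+:5][S-:6].C[CH:2]=[O:1]>>C[C@@H:2]1[S:6][N:5]=[CH:3][O:1]1`. The step drawn here, read from left to right, is a 1,3-dipolar cycloaddition of a nitrile sulfide to a carbonyl group. The nitrile sulfide, `[CH:3]#[N+:5][S-:6]`, is an open chain of three heavy atoms: C3, N5 and S6. C3 bears its hydrogen, and a triple bond joins it to N5. N5 carries a positive formal charge and S6 a negative one, and S6 is bonded to N5 alone. The carbonyl compound, `C[CH:2]=[O:1]`, is acetaldehyde. Its C2 bears the methyl group and one hydrogen, and a double bond joins C2 to O1, which has no other neighbour. The labels across the arrow show how the two molecules meet: the carbon end of the chain goes to the carbonyl oxygen, and the sulfur end goes to the carbonyl carbon. The new bond C3-O1 forms, and the new bond S6-C2 forms, so two bonds form in the same step. C3-N5 drops to a double bond, and O1-C2 drops to a single bond. The product, `C[C@H:2]1[O:1][CH:3]=[N:5][S:6]1`, has a new five-membered ring holding one oxygen, one sulfur and one nitrogen, and it is drawn with no formal charges. C2 now bears oxygen, sulfur, methyl and hydrogen, and it is drawn as a stereocentre with one configuration. C3 now bears O1 beside its hydrogen. On geometries from B3LYP-D3(BJ)/def2-SVP throughout: electronic energies in the gas phase, with barriers from the separated molecules. At M06-2X/def2-TZVP this step's barrier is 7.5 kcal/mol, at ωB97M-V/def2-TZVP 6.2 kcal/mol: a move by -1.3 kcal/mol. The class's own record, 35 steps computed alike: a median move of -1.9 kcal/mol, eight of ten from -2.6 kcal/mol to -1.4 kcal/mol: this step lies over the upper end of that span. What to allow for on a next step of this class computed alike: 0.7 kcal/mol around the barrier at M06-2X/def2-TZVP with the class's median added, as in eight of ten or more of these steps. For this step the sum is 5.6 kcal/mol and the barrier at ωB97M-V/def2-TZVP 6.2 kcal/mol: 0.6 kcal/mol apart, within the allowance; that allowance is the span's longer side: a step can lie beyond the nearer end of the span and within the allowance; without the median added the miss is 1.3 kcal/mol; this step is one of the 35 steps counted.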